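Drawn out, the dipole `C/[N:6]=[N+:8](\C)[N-:2]C(=O)C(F)(F)F` is a chain of three nitrogens. N6 and N8 each carry a methyl group, and N2 at the far end carries a trifluoroacetyl group. N8 in the middle bears the formal plus charge and N2 the formal minus charge. Its partner in one reaction is `[CH2:5]=[CH:3][Se]C`, and in the other it is `[CH2:5]=[CH:3]C1CC1`. Each alkene has a bare methylene end, C5, and a substituted end, C3. The two reactions differ only in what C3 carries: a methylseleno group or a cyclopropyl group. Two new bonds form, N6-C3 and N2-C5, and a five-membered ring closes through N6, N8, N2, C5 and C3. C3-C5 drops to a single bond, and N6-N8 does too. The group that was changed stands directly on C3, an atom that gains a bond.

From these structures the forecaster reasoned that the trifluoroacetyl group would pull electron density out of the nitrogen chain. It reasoned that the alkene would then donate into the dipole. The forecaster thought a cyclopropyl group would donate through its bent ring bonds. A methylseleno group was thought to donate more strongly through a lone pair on selenium. That lone pair should make C5 more nucleophilic and should stabilise cationic character at C3 more directly. The forecaster also expected the diffuse electrons of selenium to add a favourable contact with the dipole. The forecaster concluded that the methylseleno member should have the lower barrier, and it guessed a figure for the gap.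

What follows is electronic energy at ωB97M-V/def2-TZVP on geometries from B3LYP-D3(BJ)/def2-SVP in the gas phase wherever nothing else is named, with each barrier counted from the separated molecules. The blind forecast that the methylseleno member would have the lower barrier does not hold: the barrier in electronic energy above the separated molecules at ωB97M-V/def2-TZVP//B3LYP-D3(BJ)/def2-SVP in the gas phase for the methylseleno member, 11.4 kcal/mol, is higher than that for the cyclopropyl member, 10.1 kcal/mol. On the size of the gap, the blind forecast of 2.5 kcal/mol for the gap by which the methylseleno member would lie below the other, both barriers taken in electronic energy above the separated molecules at ωB97M-V/def2-TZVP//B3LYP-D3(BJ)/def2-SVP in the gas phase, came out 3.8 kcal/mol too large. Set side by side, the barrier in electronic energy above the separated molecules at ωB97M-V/def2-TZVP//B3LYP-D3(BJ)/def2-SVP in the gas phase of the methylseleno member lies 1.3 kcal/mol above that of the cyclopropyl member.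

Now the transition states, one bond at a time. By bond order is meant the Wiberg bond order in the IAO basis, at B3LYP-D3(BJ)/def2-SVP. The changed group stands on C3, and the new bond that reaches C3 is N6-C3. N6-C3 has made 33% of its change in bond order at the transition state of the methylseleno member, while N6-C3 has made 38% of its change in bond order at the transition state of the cyclopropyl member. The other new bond, N2-C5, closes at the methylene end, next to the atom that carries the group. For the balance between the two forming bonds, at the transition state of the methylseleno member, N2-C5 and N6-C3 are about equally far along, and at the transition state of the cyclopropyl member, N6-C3 and N2-C5 are about equally far along. Across the pair, the two members are about the same in the mean share of their change in bond order that the two forming bonds have made, the share of its change in bond order that N2-C5 has made and the synchronicity, all at the transition state. As for the place of the transition state on the path, the transition state is early in both members.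

The next thing a chemist asks is where the step ends. On the product side, the reaction energy in electronic energy between the separate, relaxed molecules of the two sides at ωB97M-V/def2-TZVP//B3LYP-D3(BJ)/def2-SVP in the gas phase for the cyclopropyl member, -44.4 kcal/mol, and that for the methylseleno member, -45.0 kcal/mol, are about the same. Back at the barriers, the barrier in electronic energy above the separated molecules at B3LYP-D3(BJ)/def2-SVP in the gas phase for the cyclopropyl member, 2.4 kcal/mol, and that for the methylseleno member, 3.0 kcal/mol, are about the same.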